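Two bonds have to be made and none has to be broken in `CC(C)(C)[C:4]#[N+:3][CH2-:9].C1CC1[C:7]#[CH:8]>>CC(C)(C)[C:4]1=[N:3][CH2:9][C:7](C2CC2)=[CH:8]1`: the new ones are C4-C8 and C9-C7. Both new bonds join carbon to carbon, and each of the two partners gives one atom to each bond. The left-hand partner, `[CH2-:9][N+:3]#[C:4]C(C)(C)C`, is a chain of C4, N3 and C9: C4 bears the tert-butyl group and is joined to N3 by a triple bond, N3 carries a positive formal charge, and C9, a methylene end, carries a negative one. The right-hand partner, `[CH:8]#[C:7]C1CC1`, has C7 bearing the cyclopropyl group and C8 bearing a hydrogen, with C8-C7 drawn as a triple bond. C4 is the atom that joins C8, and C9 is the atom that joins C7. The drawn product, `CC(C)(C)[C:4]1=[N:3][CH2:9][C:7](C2CC2)=[CH:8]1`, holds a ring of five atoms and no formal charges. Its ring runs through C4, N3, C9, C7 and C8; C4 is joined to N3 by a double bond, and C8-C7 is drawn double. The hydrogen on C8 stays on that atom in the product, and the cyclopropyl group stays on C7. C9-N3 is drawn as a single bond on both sides.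

As drawn, from left to right, this step is a 1,3-dipolar cycloaddition of a nitrile ylide to an alkyne.

In what follows, energies are given in electronic energy at B3LYP-D3(BJ)/def2-SVP in the gas phase and a barrier is counted from the complex of the two partners, unless something else is named. The bond orders are of Wiberg's kind, in the IAO basis and the charges are IAO charges.

The atom pairs to look at are C4 with C8 and C9 with C7. In the calculation, at 1% of the stretch of the path in which the bonds change, the electronic energy at B3LYP-D3(BJ)/def2-SVP in the gas phase is 8.2 kcal/mol above the complex of the two partners, with C4-C8 at 2.69 Å (bond order 0.06), C9-C7 at 2.93 Å (0.05).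

The saddle point is the next place to ask about. Where does the transition state lie? The transition state lies at 30% of the stretch of the path in which the bonds change. The path runs in one stage. How high does the path stand there? The calculation gives a barrier that comes to 11.5 kcal/mol in electronic energy above the complex of the two partners at B3LYP-D3(BJ)/def2-SVP in the gas phase. Beside it stands a barrier that comes to 13.1 kcal/mol in electronic energy above the complex of the two partners at ωB97M-V/def2-TZVP//B3LYP-D3(BJ)/def2-SVP in the gas phase. How far have the two forming bonds come at the transition state? Early or late is judged here by the bond orders: on average the two forming bonds have come 19% of their way at the transition state (early under 40%, late over 60%), which makes it early; the place on the way, in per cent of the stretch, is a second measure.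

The bonds to look at here are C4-C8 and C9-C7. Then, at 76% of the stretch of the path in which the bonds change, the electronic energy at B3LYP-D3(BJ)/def2-SVP in the gas phase is 29.9 kcal/mol below the complex of the two partners, with C4-C8 at 1.96 Å (bond order 0.81), C9-C7 at 1.80 Å (0.85). The path goes on beyond the point at 76% of that stretch: the energy there is still 58.4 kcal/mol above the minimum at the product end of the path. The step has a reaction energy of -88.3 kcal/mol in electronic energy between the minima at the two ends of the path at B3LYP-D3(BJ)/def2-SVP in the gas phase.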